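`O=[C:6]1[CH2:7]/[C:9](=C\Cc2ccccc2)[O:4]1`

C7-C6 and O4-C9 are the bonds to break, and C7-C9 and C6-O4 are the bonds to gain double-bond character, in this reaction: `O=[C:6]1[CH2:7]/[C:9](=C\Cc2ccccc2)[O:4]1>>O=[C:6]=[O:4].C(Cc1ccccc1)=[C:9]=[CH2:7]`. As drawn, from left to right, this step is a loss of carbon dioxide from a 4-alkylidene beta-lactone to an allene.

What are you looking at on the left? It is a single molecule, built around a four-membered ring of three carbons and one oxygen. Walk round that ring with me. O4 is the ring oxygen, bonded to C6 and to C9. C6 carries a carbonyl oxygen outside the ring, so C6 and O4 make up the ester link of the lactone. C7 is a methylene carbon with two hydrogens, and it stands between C6 and C9. And C9? It bears no hydrogen: its ring bonds go to C7 and O4, and its third neighbour is an unlabelled carbon outside the ring, joined to C9 by a double bond. That outer alkene carbon carries one hydrogen and a benzyl group, a methylene linked to a phenyl ring.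

Which bonds of the ring break? C7-C6 breaks, and O4-C9 breaks. Both are single bonds as drawn, and they share no atom, so the ring splits into two fragments: C6 with O4 and the carbonyl oxygen, and C7 with C9 and the side chain.

So what is new on the right? C6-O4 rises to a double bond, and C6 now bears two double bonds to oxygen. C7-C9 rises to a double bond, and C9 now bears two double bonds, one to C7, a terminal methylene, and one to the outer alkene carbon, which keeps its hydrogen and its benzyl group.

Electronic energies in the gas phase, barriers from the reactant at its lowest located minimum; both levels on geometries from B3LYP-D3(BJ)/def2-SVP. 47.5 kcal/mol at B3LYP-D3(BJ)/def2-SVP, 43.4 kcal/mol at B3LYP-D3(BJ)/def2-TZVP: this step's barrier moves by -4.1 kcal/mol between the two. Of its class 39 steps are computed alike: for them that move has a median of -3.7 kcal/mol, and eight of ten lie between -4.1 kcal/mol and -3.1 kcal/mol: this step lies at the lower edge of that span. What to allow for on a next step of this class computed alike: 0.6 kcal/mol around the barrier at B3LYP-D3(BJ)/def2-SVP with the class's median added, as in eight of ten or more of these steps. This step's own sum, 43.8 kcal/mol, misses its barrier at B3LYP-D3(BJ)/def2-TZVP by 0.4 kcal/mol: within the allowance; without the median added the miss is 4.1 kcal/mol; this step is itself among the 39 steps counted. B3LYP-D3(BJ)/def2-TZVP puts this step's barrier too low: on the same geometries ωB97M-V/def2-TZVP gives 50.8 kcal/mol.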